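In `CC[C@@:7]1(c2ccccc2OC)[CH2:9][C:3](=O)[O:1]1>>CC[C:7](c1ccccc1OC)=[CH2:9].O=[C:3]=[O:1]`, the reactant's C7 carries an ethyl group and an aryl ring with a methoxy group on the ring carbon next to the point of attachment, and it is also joined to O1 and to C9. C9 is a methylene carbon with two hydrogens. C3 is the carbonyl carbon of an ester link: it carries the exocyclic oxygen and is bonded to O1 and C9.

What ring do these atoms close? The reactant is a beta-lactone, and its lactone ring has four atoms. Going round it, O1 is bonded to C3, C3 to C9, C9 to C7, and C7 back to O1.

Which bonds must change on the way to the products? C9-C3 breaks. C7-O1 breaks. C9-C7 rises to a double bond. O1-C3 rises to a double bond. Each of the four ring bonds is therefore touched, and the ring is gone on the right of the arrow.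

What does each ring atom become? C3 ends as the centre of carbon dioxide, with a double bond to each oxygen. O1 starts with two single bonds, to C3 and C7, and ends bonded to C3 alone. C9 keeps its two hydrogens and becomes the methylene end of the alkene. C7 is a stereocentre in the reactant, and in the alkene it has three neighbours: the ethyl group, the aryl ring and C9. The ethyl group, the aryl ring and its methoxy group are drawn the same on both sides.

How high does the one saddle point between these structures stand?

Each number in a solvent rests on single points at the gas-phase geometries, in electronic energy at B3LYP-D3(BJ)/def2-SVP, and is set against the gas phase; the barrier is counted from the minimum at the reactant end of the path; up to 0.5 kcal/mol counts as about the same. The calculation finds a barrier of 26.7 kcal/mol in the gas phase. In acetonitrile the conductor-like model lowers the barrier by 6.8 kcal/mol and SMD lowers it by 5.4 kcal/mol. In toluene the conductor-like model lowers the barrier by 3.5 kcal/mol and SMD lowers it by 2.5 kcal/mol. Acetonitrile leaves the barrier 3.3 kcal/mol below where toluene leaves it, both in the conductor-like model.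

The charges are IAO charges. The labelled atoms are the ring oxygen O1, the carbonyl carbon C3, the methylene carbon C9 and the substituted carbon C7: at them C9-C3 and C7-O1 break, and C9-C7 and O1-C3 rise to double bonds. At the transition state the labelled atoms bear 0.23 e more charge, signs aside, than at the reactant end of the path. In every 100 steps computed alike whose labelled atoms bear over 0.10 e more charge, signs aside, at the transition state, acetonitrile in the conductor-like model lowers the barrier in 62, raises it in 17 and leaves it about the same in 21: this step belongs to the 62 with the lower barrier; in SMD acetonitrile lowers this step's barrier. With the geometries unchanged, a better level, ωB97M-V/def2-TZVP, gives this step a gas-phase barrier of 34.1 kcal/mol.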